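I start from the bonds in `C[Si](C)(C)[C@@H:1]1[C:2](=O)[CH:4]=[C:6]1CC#N>>C[Si](C)(C)/[CH:1]=[C:6](/CC#N)[CH:4]=[C:2]=O`. C2-C1 has to break. C2-C4 rises to a double bond. C6-C1 rises to a double bond. C4-C6 drops to a single bond. No bond forms between atoms that start apart.

Now the structures. The reactant is drawn as a four-membered ring. C2 carries the carbonyl oxygen, C1 the trimethylsilyl group and C6 the cyanomethyl group. In the product the ring is open and C2 is the carbon of the ketene. The step drawn here, read from left to right, is an electrocyclic ring opening of a cyclobutenone to a vinylketene.

I have a saddle point and the minima on both sides, all optimised at B3LYP-D3(BJ)/def2-SVP. Three questions, then. How high is the barrier at that level? How far does the number differ at the other levels? What does each level give for the reaction energy?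

The level is B3LYP-D3(BJ)/def2-SVP in the gas phase and the energies are given in electronic energy, unless something else is named; a barrier is counted from the reactant at its lowest located minimum. My baseline is a barrier of 21.6 kcal/mol in electronic energy above the reactant at its lowest located minimum at B3LYP-D3(BJ)/def2-SVP in the gas phase. For the step as a whole I write down a -1.6 kcal/mol reaction energy in electronic energy between the separate, relaxed molecules of the two sides at B3LYP-D3(BJ)/def2-SVP in the gas phase.

The other levels are single points on those same geometries. I take them name by name. Next comes a barrier of 22.3 kcal/mol in electronic energy above the reactant at its lowest located minimum at B3LYP/6-31G(d)//B3LYP-D3(BJ)/def2-SVP in the gas phase. Going from B3LYP-D3(BJ)/def2-SVP to B3LYP/6-31G(d)//B3LYP-D3(BJ)/def2-SVP, in electronic energy in the gas phase, moves the barrier, counted from the reactant at its lowest located minimum, by 0.7 kcal/mol, which counts as about the same. Its reaction energy is a -2.0 kcal/mol reaction energy in electronic energy between the separate, relaxed molecules of the two sides at B3LYP/6-31G(d)//B3LYP-D3(BJ)/def2-SVP in the gas phase.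

Now two levels that share a basis set. I note a barrier of 23.5 kcal/mol in electronic energy above the reactant at its lowest located minimum at M06-2X/def2-TZVP//B3LYP-D3(BJ)/def2-SVP in the gas phase. Going from B3LYP-D3(BJ)/def2-SVP to M06-2X/def2-TZVP//B3LYP-D3(BJ)/def2-SVP, in electronic energy in the gas phase, raises the barrier, counted from the reactant at its lowest located minimum, by 1.8 kcal/mol. Beside it I put a -2.6 kcal/mol reaction energy in electronic energy between the separate, relaxed molecules of the two sides at M06-2X/def2-TZVP//B3LYP-D3(BJ)/def2-SVP in the gas phase.

On to the second of the pair, with a barrier of 22.6 kcal/mol in electronic energy above the reactant at its lowest located minimum at PBE0-D3(BJ)/def2-TZVP//B3LYP-D3(BJ)/def2-SVP in the gas phase. Going from B3LYP-D3(BJ)/def2-SVP to PBE0-D3(BJ)/def2-TZVP//B3LYP-D3(BJ)/def2-SVP, in electronic energy in the gas phase, moves the barrier, counted from the reactant at its lowest located minimum, by 1.0 kcal/mol, which counts as about the same. For the step as a whole I note a 0.3 kcal/mol reaction energy in electronic energy between the separate, relaxed molecules of the two sides at PBE0-D3(BJ)/def2-TZVP//B3LYP-D3(BJ)/def2-SVP in the gas phase.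

One level is left, and its basis set is that of the geometries. Here I read a barrier of 27.4 kcal/mol in electronic energy above the reactant at its lowest located minimum at ωB97X-D/def2-SVP//B3LYP-D3(BJ)/def2-SVP in the gas phase. Its reaction energy is a 3.7 kcal/mol reaction energy in electronic energy between the separate, relaxed molecules of the two sides at ωB97X-D/def2-SVP//B3LYP-D3(BJ)/def2-SVP in the gas phase. Going from B3LYP-D3(BJ)/def2-SVP to ωB97X-D/def2-SVP//B3LYP-D3(BJ)/def2-SVP, in electronic energy in the gas phase, raises the barrier, counted from the reactant at its lowest located minimum, by 5.7 kcal/mol.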